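In `CC[C:2](C)=[N+:8]=[N-:6].C[C:9]#[CH:4]>>CC[C@@:2]1(C)[N:8]=[N:6][CH:4]=[C:9]1C` the bonds to be made are C2-C9 and N6-C4, and the bonds that give up bond order in the drawing are C2-N8 and C9-C4. The step drawn here, read from left to right, is a 1,3-dipolar cycloaddition of a diazo compound to an alkyne.

What does the diazo compound bring? Its carbon C2 bears a methyl group and an ethyl group and is drawn with a double bond to N8. N8 carries the formal positive charge and is double-bonded to the terminal nitrogen N6, which carries the formal negative charge. C2 and N6 are the two ends of this three-atom chain, and these are the atoms that take on new partners.

What does the alkyne bring? It is propyne, with the triple bond C9-C4. C9 bears a methyl group, and C4 is the terminal carbon and bears a hydrogen.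

Which end meets which? C2 bonds to C9, the carbon with the methyl group, and N6 bonds to C4, the carbon with the hydrogen.

What becomes of the bonds already there? C2-N8 drops to a single bond, and C9-C4 drops to a double bond. N8-N6 is drawn double on both sides of the arrow. Every pair of atoms joined in the reactants stays joined.

What is new in the product? The two new bonds close a neutral ring of five atoms, which runs C2, N8, N6, C4, C9. C2 now has four different neighbours, namely the methyl group, the ethyl group, N8 and C9, and the drawing gives it one configuration.

On geometries from B3LYP-D3(BJ)/def2-SVP throughout: electronic energies in the gas phase, with barriers from the separated molecules. At B3LYP/def2-SVP this step's barrier is 19.2 kcal/mol, at B3LYP-D3(BJ)/def2-SVP 12.0 kcal/mol: a move by -7.2 kcal/mol. Of its class 226 steps are computed alike: for them that move has a median of -7.9 kcal/mol, and eight of ten lie between -9.7 kcal/mol and -6.2 kcal/mol: this step lies inside that span. For a next step of this class computed alike: add the class's median to the barrier at B3LYP/def2-SVP and allow for 1.8 kcal/mol: so near the sum came to the barrier at B3LYP-D3(BJ)/def2-SVP in eight of ten or more of these steps. For this step the sum is 11.3 kcal/mol and the barrier at B3LYP-D3(BJ)/def2-SVP 12.0 kcal/mol: 0.7 kcal/mol apart, within the allowance.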